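`C[C:7](C)=[CH:9][N+](=O)[O-].C1CC1[C:6](=[O:2])[O:5][OH:1]`

Two methyl groups sit on C7, and a nitro group and one hydrogen sit on C9, the two carbons of the double bond in the alkene `C[C:7](C)=[CH:9][N+](=O)[O-]`. In the peracid `C1CC1[C:6](=[O:2])[O:5][OH:1]`, a cyclopropane ring sits on C6, which also holds the carbonyl oxygen O2 and a single bond to O5; O5 is bonded to O1, and O1 carries H1. The whole step as drawn is `C[C:7](C)=[CH:9][N+](=O)[O-].C1CC1[C:6](=[O:2])[O:5][OH:1]>>C[C:7]1(C)[C@@H:9]([N+](=O)[O-])[O:1]1.C1CC1[C:6]([OH:2])=[O:5]`. As drawn, from left to right, this step is an epoxidation of an alkene by a peracid (the Prilezhaev reaction). On the product side stand the epoxide `C[C:7]1(C)[C@@H:9]([N+](=O)[O-])[O:1]1`, with C9 drawn as a stereocentre, and the carboxylic acid `C1CC1[C:6]([OH:2])=[O:5]`, which keeps the cyclopropane ring on C6. Three bonds are new: C7-O1 and C9-O1, which close a three-membered ring, and H1-O2. Two bonds are gone: O1-O5 and O1-H1. O1 passes from O5 to the two alkene carbons, and H1 passes from O1 to O2. C7-C9 drops to a single bond. C6-O2 drops to a single bond as well, and O5-C6 rises to a double bond. The comparison is of electronic energies in the gas phase; each reaction energy is taken between the separate, relaxed molecules of the two sides; both levels are run on one set of geometries, from B3LYP-D3(BJ)/def2-SVP. For this step the calculation gives a reaction energy of -49.1 kcal/mol at B3LYP-D3(BJ)/def2-SVP and of -45.9 kcal/mol at B3LYP-D3(BJ)/def2-TZVP; that is a shift of +3.2 kcal/mol. For this class (503 counted steps), the same change of level shifts the reaction energy by +2.8 kcal/mol in the median, by +2.3 kcal/mol to +3.4 kcal/mol in eight of ten; this step, one of those counted, lies inside that span. As to a further step of the class, add 2.8 kcal/mol to its reaction energy at B3LYP-D3(BJ)/def2-SVP to estimate the one at B3LYP-D3(BJ)/def2-TZVP, usually to within 0.6 kcal/mol, as far as that span reaches from the median; it is the shift's spread that the margin measures: how near either level comes to the true value is another matter. On this step: -49.1 kcal/mol plus 2.8 kcal/mol gives -46.3 kcal/mol; at B3LYP-D3(BJ)/def2-TZVP the calculation gives -45.9 kcal/mol, a gap of 0.4 kcal/mol, inside the margin.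

How often such an estimate holds was counted on some computed cases of the class; for further cases it may hold less often.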